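I start with the drawing: `C=C[N:4]=[N+:9]=[N-:5].CCC/[CH:1]=[CH:3]\C>>C=C[N:4]1[N:9]=[N:5][C@@H:1](CCC)[C@H:3]1C`. N4 carries a vinyl group. N9 is the central azide nitrogen and N5 the terminal one. C1 carries a propyl chain and C3 a methyl group, and the two groups stand cis across the C3-C1 double bond. Each of these two alkene carbons also holds one hydrogen.

As drawn, from left to right, this step is a 1,3-dipolar cycloaddition of an azide to an alkene.

I commit to the bond changes. Two bonds form, N4-C3 and N5-C1. A ring of five atoms closes: N4, N9, N5, C1, C3. C3-C1 drops to a single bond, and N4-N9 drops to a single bond.

How high is the climb? From these structures one would expect a slow addition, because the frontier orbital gap should be large in both directions. The alkyl groups should raise the occupied orbital of the alkene and help a little. The forecaster reasoned that the cis pair of alkyl groups would push against the approaching nitrogen ends. The vinyl group should not greatly change the reactivity. The forecaster concluded that the barrier would be typical of an azide meeting an unactivated alkene.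

And the overall energy? The forecaster reasoned that two pi bonds would be traded for two new sigma bonds. It thought the step would be clearly exothermic but less so than additions to electron-poor alkenes. Alkyl groups on the ring carbons should add a little extra stabilization.

Now I need a convention. Unless the sentence names something else, read every energy as electronic energy at ωB97M-V/def2-TZVP on geometries from B3LYP-D3(BJ)/def2-SVP in the gas phase and every barrier as measured from the separated molecules.

The calculation finds a 20.2 kcal/mol barrier above the separated molecules, in electronic energy at ωB97M-V/def2-TZVP//B3LYP-D3(BJ)/def2-SVP in the gas phase.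

The blind forecast of 25.0 kcal/mol for the barrier in electronic energy above the separated molecules at ωB97M-V/def2-TZVP//B3LYP-D3(BJ)/def2-SVP in the gas phase came out 4.8 kcal/mol too high.

I go through the kinds of energy in turn. Adding zero-point energy, I get a 21.2 kcal/mol barrier above the separated molecules, in electronic energy with zero-point energy at ωB97M-V/def2-TZVP//B3LYP-D3(BJ)/def2-SVP in the gas phase. Enthalpy gives a 20.7 kcal/mol barrier above the separated molecules, in enthalpy at ωB97M-V/def2-TZVP//B3LYP-D3(BJ)/def2-SVP in the gas phase. Free energy is my next stop, and I note a 33.7 kcal/mol barrier above the separated molecules, in free energy (harmonic, 1 atm) at ωB97M-V/def2-TZVP//B3LYP-D3(BJ)/def2-SVP in the gas phase. The treatment of low modes comes after that, and it gives a 34.4 kcal/mol barrier above the separated molecules, in free energy (low modes after Grimme, 1 atm) at ωB97M-V/def2-TZVP//B3LYP-D3(BJ)/def2-SVP in the gas phase.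

One term remains. A standard state is the reference concentration or pressure at which each molecule is counted in a free energy, and for dissolved molecules it is a fixed molarity rather than a fixed gas pressure. Switching that reference, I write down a 31.8 kcal/mol barrier above the separated molecules, in free energy (harmonic, 1 M) at ωB97M-V/def2-TZVP//B3LYP-D3(BJ)/def2-SVP in the gas phase. With the low modes treated after Grimme, I have a 32.5 kcal/mol barrier above the separated molecules, in free energy (low modes after Grimme, 1 M) at ωB97M-V/def2-TZVP//B3LYP-D3(BJ)/def2-SVP in the gas phase.

Now for where the step leads. I note a reaction energy that comes to -23.6 kcal/mol between the minima at the two ends of the path, in electronic energy at B3LYP-D3(BJ)/def2-SVP in the gas phase. I get a reaction energy that comes to -28.1 kcal/mol between the minima at the two ends of the path, in electronic energy at ωB97M-V/def2-TZVP//B3LYP-D3(BJ)/def2-SVP in the gas phase. The calculation gives a reaction energy that comes to -34.1 kcal/mol between the separate, relaxed molecules of the two sides, in electronic energy at ωB97M-V/def2-TZVP//B3LYP-D3(BJ)/def2-SVP in the gas phase.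

The blind forecast of -28.0 kcal/mol for the reaction energy in electronic energy between the separate, relaxed molecules of the two sides at ωB97M-V/def2-TZVP//B3LYP-D3(BJ)/def2-SVP in the gas phase came out 6.1 kcal/mol too high.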